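In `CC(C)(C)/[CH:5]=[C:4](\F)[C:1](=[OH+])[CH:7]=[CH2:8]>>CC(C)(C)[C@H:5]1[CH2:8][CH+:7][C:1](O)=[C:4]1F` a tert-butyl group stands on C5, a fluorine atom on C4 and a protonated carbonyl group at C1, while C8 is an unsubstituted methylene end. The step drawn here, read from left to right, is a Nazarov cyclisation. The reactant is an open-chain cation, a ketone protonated at oxygen, with the formal positive charge drawn on that oxygen. C1 is the carbonyl carbon, and it links two alkene units. One arm consists of C4 and C5: C4 carries the fluorine and no hydrogen, and C5 carries one hydrogen beside the tert-butyl group. The other arm consists of C7 and C8: C7 carries one hydrogen and C8 two, with no other substituent on either atom. The two outer carbons of this chain, C5 and C8, are the atoms that become joined. C8-C5 forms, a new carbon-carbon single bond. C8-C7 drops to a single bond, and C4-C5 drops to a single bond. The product is a five-membered carbocycle of C5, C8, C7, C1 and C4, with one overall positive charge. The formal charge now stands on C7, drawn as a carbocation centre bearing one hydrogen. C1 bears a neutral hydroxyl group, and C1 and C4, the latter with its fluorine, are the two ends of the ring's one double bond. C8 is now a ring methylene group, and C5, bearing hydrogen and the tert-butyl group, is a stereocentre, drawn with one configuration. Both barriers are electronic energies in the gas phase, counted from the reactant at its lowest located minimum, on geometries from B3LYP-D3(BJ)/def2-SVP. -2.6 kcal/mol: by so much this step's barrier moves from B3LYP/def2-SVP, 23.8 kcal/mol, to B3LYP-D3(BJ)/def2-SVP, 21.2 kcal/mol. Of its class 73 steps are computed alike: for them that move has a median of -1.5 kcal/mol, and eight of ten lie between -2.3 kcal/mol and -0.6 kcal/mol: this step lies under the lower end of that span. Add the class's median to a barrier at B3LYP/def2-SVP: in eight of ten or more of these steps the sum lay within 0.9 kcal/mol of the barrier at B3LYP-D3(BJ)/def2-SVP; on a next step of the class allow for as much. For this step the sum did not come within the allowance: 22.3 kcal/mol, 1.1 kcal/mol from its barrier at B3LYP-D3(BJ)/def2-SVP; without the median added the miss is 2.6 kcal/mol; this step is one of the 73 steps counted.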